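`C[N+:2](C)([CH2:1][CH3:3])[CH-:7][c:4]1ccc(Br)cc1`

The nitrogen N2 bears a positive formal charge and four carbon substituents: two methyl groups, the ethyl group through C1, and C7. C7 bears the negative formal charge, one hydrogen and an aryl ring, joined through C4, that carries bromine para to C4. In the ethyl group, C1 is the methylene end bonded to N2, and C3 is the methyl end that holds H3 among its three hydrogens. The step as drawn is `C[N+:2](C)([CH2:1][CH3:3])[CH-:7][c:4]1ccc(Br)cc1>>[CH2:3]=[CH2:1].C[N:2](C)[CH2:7][c:4]1ccc(Br)cc1`. As drawn, from left to right, this step is an alpha',beta elimination of a free ammonium ylide over five centres, the ylide carbon taking the beta hydrogen, giving an alkene and a tertiary amine. H3 passes from C3 to C7: H3-C7 forms and H3-C3 breaks. C1-N2 breaks in the same step, and C3-C1 rises to a double bond. The two formal charges are gone in the products. C1 and C3 leave as the alkene `[CH2:3]=[CH2:1]`, a molecule of two methylene ends. N2 ends as the neutral nitrogen of the amine `C[N:2](C)[CH2:7][c:4]1ccc(Br)cc1`. C7 is there a methylene carbon between N2 and the aryl ring, with the former H3 as its second hydrogen. A solvent model enters by single points alone, on the geometries optimised in the gas phase; barriers are told in electronic energy, at B3LYP-D3(BJ)/def2-SVP; as its zero a barrier has the reactant at its lowest located minimum. In a conductor-like polarizable continuum model of acetonitrile this step's barrier is 17.3 kcal/mol; in the SMD (solvation model based on density) continuum model of acetonitrile it is 18.8 kcal/mol: a change of +1.5 kcal/mol. Looking at all 35 counted steps of this class, eight of ten shifts lie from +1.0 kcal/mol to +1.7 kcal/mol, around a median of +1.5 kcal/mol; this step belongs to those counted and lies within that span. Should a further step of the class come up, add 1.5 kcal/mol to the value in the conductor-like model of acetonitrile, and the result estimates that step's barrier in the SMD model of acetonitrile; the margin that goes with the estimate is 0.5 kcal/mol, the farthest that the span runs from its median; no error of a continuum model is in that margin, only the spread of the shift. For the step at hand, 17.3 kcal/mol plus 1.5 kcal/mol gives 18.8 kcal/mol, the very value computed in the SMD model of acetonitrile, to the tenth; without the 1.5 kcal/mol of the rule the gap is 1.5 kcal/mol. On the same geometries the more reliable ωB97M-V/def2-TZVP puts this step's gas-phase barrier 9.8 kcal/mol higher than B3LYP-D3(BJ)/def2-SVP does.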